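In `Br[C:8](COC/[CH:1]=[CH:5]/[CH:2]=[CH2:6])=[CH2:9]>>Br[C@:8]12COC[C@@H:1]1[CH:5]=[CH:2][CH2:6][CH2:9]2`, C8 carries the bromine atom and a methylene group that runs through the ether oxygen to a second methylene group on C1. C6 and C9 are unsubstituted methylene ends. The new bonds C6-C9 and C1-C8 form. C2-C5 rises to a double bond. C6-C2 drops to a single bond, C5-C1 drops to a single bond, and C9-C8 drops to a single bond. The product holds a six-membered carbocycle fused to a five-membered ring that contains the oxygen. As drawn, from left to right, this step is an intramolecular Diels-Alder reaction. The transition state in question has a trans ring fusion.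

The forecaster reasoned that the alkene C9-C8 had no carbonyl or other strong acceptor to activate it. It reasoned that the tether would help by bringing the ends close. The diene would have to adopt its s-cis arrangement at a cost, and the tether would have to fold. The forecaster thought that the bromine on the forming quaternary centre would add a further cost. The forecaster assumed that the trans arrangement would cost more than the cis one. For the overall change, the forecaster reasoned that turning two carbon-carbon pi bonds into single bonds would release a great deal of energy. It thought that the fused rings and the quaternary bromine-bearing carbon would give some of that back.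

What follows is electronic energy at ωB97M-V/def2-TZVP on geometries from B3LYP-D3(BJ)/def2-SVP in the gas phase, with each barrier counted from the reactant at its lowest located minimum, wherever nothing else is named. The calculation gives a barrier of 26.8 kcal/mol at ωB97M-V/def2-TZVP//B3LYP-D3(BJ)/def2-SVP in the gas phase, in electronic energy, above the reactant at its lowest located minimum. The blind forecast of 26.0 kcal/mol for the barrier in electronic energy above the reactant at its lowest located minimum at ωB97M-V/def2-TZVP//B3LYP-D3(BJ)/def2-SVP in the gas phase lies 0.8 kcal/mol under the calculated value and counts as a hit.

The next kind of energy brings a barrier of 27.6 kcal/mol at ωB97M-V/def2-TZVP//B3LYP-D3(BJ)/def2-SVP in the gas phase, in electronic energy with zero-point energy, above the reactant at its lowest located minimum. Enthalpy comes after it, with a barrier of 26.3 kcal/mol at ωB97M-V/def2-TZVP//B3LYP-D3(BJ)/def2-SVP in the gas phase, in enthalpy, above the reactant at its lowest located minimum. Free energy then stands at a barrier of 30.6 kcal/mol at ωB97M-V/def2-TZVP//B3LYP-D3(BJ)/def2-SVP in the gas phase, in free energy (harmonic, 1 atm), above the reactant at its lowest located minimum. The treatment after Grimme gives each vibration an entropy between that of a harmonic oscillator and that of a free rotor, closer to the rotor the softer the vibration, while zero-point energy and enthalpy stay harmonic. That treatment leads to a barrier of 29.6 kcal/mol at ωB97M-V/def2-TZVP//B3LYP-D3(BJ)/def2-SVP in the gas phase, in free energy (low modes after Grimme, 1 atm), above the reactant at its lowest located minimum. The standard state is the remaining variation, and it gives a barrier of 30.6 kcal/mol at ωB97M-V/def2-TZVP//B3LYP-D3(BJ)/def2-SVP in the gas phase, in free energy (harmonic, 1 M), above the reactant at its lowest located minimum and a barrier of 29.6 kcal/mol at ωB97M-V/def2-TZVP//B3LYP-D3(BJ)/def2-SVP in the gas phase, in free energy (low modes after Grimme, 1 M), above the reactant at its lowest located minimum.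

Turning to the level of theory, with the saddle point and the minima on both sides kept as optimised at B3LYP-D3(BJ)/def2-SVP, the barrier in electronic energy above the reactant at its lowest located minimum in the gas phase comes to 22.8 kcal/mol at B3LYP-D3(BJ)/def2-SVP, 29.9 kcal/mol at B3LYP/6-31G(d), 26.9 kcal/mol at M06-2X/def2-TZVP, 20.6 kcal/mol at PBE0-D3(BJ)/def2-SVP and 26.8 kcal/mol at ωB97M-V/def2-TZVP. Each of these can also be set beside the level of the geometry. Set against B3LYP-D3(BJ)/def2-SVP, B3LYP/6-31G(d)//B3LYP-D3(BJ)/def2-SVP raises the barrier, counted from the reactant at its lowest located minimum, by 7.1 kcal/mol; both barriers are in electronic energy in the gas phase. In the same comparison, set against B3LYP-D3(BJ)/def2-SVP, M06-2X/def2-TZVP//B3LYP-D3(BJ)/def2-SVP raises the barrier, counted from the reactant at its lowest located minimum, by 4.1 kcal/mol; both barriers are in electronic energy in the gas phase. The remaining case is this: set against B3LYP-D3(BJ)/def2-SVP, PBE0-D3(BJ)/def2-SVP//B3LYP-D3(BJ)/def2-SVP lowers the barrier, counted from the reactant at its lowest located minimum, by 2.2 kcal/mol; both barriers are in electronic energy in the gas phase.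

Where the step leads comes at the end. The step has a reaction energy of -36.4 kcal/mol at ωB97M-V/def2-TZVP//B3LYP-D3(BJ)/def2-SVP in the gas phase, in electronic energy, between the reactant and the product, each at its lowest located minimum. The blind forecast of -35.0 kcal/mol for the reaction energy in electronic energy between the reactant and the product, each at its lowest located minimum at ωB97M-V/def2-TZVP//B3LYP-D3(BJ)/def2-SVP in the gas phase lies 1.4 kcal/mol over the calculated value and counts as a hit. The path shows a reaction energy of -41.3 kcal/mol at ωB97M-V/def2-TZVP//B3LYP-D3(BJ)/def2-SVP in the gas phase, in electronic energy, between the minima at the two ends of the path. The geometry's own level gives a reaction energy of -37.8 kcal/mol at B3LYP-D3(BJ)/def2-SVP in the gas phase, in electronic energy, between the minima at the two ends of the path.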